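`[Pd:4](<-[P:5](C(C)(C)C)(c1c(cccc1)-c1ccccc1)C(C)(C)C)([Cl:6])[C@@H:3](C(OC)=O)[CH2:1]c1cc2c(n([C@@H]3O[C@@H]([C@@H](O)[C@H]3O)CO)c(NC)n2)cc1Cl`

We begin with the groups next to the metal: a methyl ester sits on C3, and C1 carries a chlorobenzimidazole ring bearing a methylamino group and a sugar ring. Here is the step on the board: `[Pd:4](<-[P:5](C(C)(C)C)(c1c(cccc1)-c1ccccc1)C(C)(C)C)([Cl:6])[C@@H:3](C(OC)=O)[CH2:1]c1cc2c(n([C@@H]3O[C@@H]([C@@H](O)[C@H]3O)CO)c(NC)n2)cc1Cl>>[PdH:4]<-1([Cl:6])(<-[CH:3](C(OC)=O)=[CH:1]1c1c(Cl)cc2c(c1)nc(n2[C@H]1[C@H](O)[C@H](O)[C@H](O1)CO)NC)<-[P:5](C(C)(C)C)(c1ccccc1-c1ccccc1)C(C)(C)C`. The step is the loss of a beta hydrogen from a palladium alkyl to the metal. At the start Pd4 holds a biphenylyl di-tert-butylphosphine and chloride. In the drawing Pd4-H1 forms while C1-H1 breaks; C1 joins Pd4 as part of the bound alkene. The drawing leaves it out, but at the start H1 and C1 are already held by Pd4, an agostic contact. The source of both energies and geometries is OrbMol v2 (a neural network potential).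

A forecaster, given the structures, the kind of step and a remark on the starting form, and no number, reasoned that the hard work of opening a site and bringing the bond to the metal was already done, which left only a short slide of H1 from C1 to Pd4 inside a compact ring and a small barrier. It took the metal as electrophilic, with a weakly donating chloride and a bulky phosphine keeping it effectively low-coordinate. The aryl group on C1 could carry developing positive charge and the ester on C3 made the alkyl a poorer donor, and both seemed to help the hydrogen leave with its electrons. The new alkene, conjugated with aryl and ester, was judged a good acceptor of back-donation that would stay firmly held on the hydride. H1 arriving opposite chloride looked comfortable, away from P5, but a carbon-hydrogen bond and the agostic hold were still being traded for a metal hydride and a side-on alkene while the tert-butyl groups crowded in, and the forecaster therefore called the step mildly uphill with a very small barrier for the way back. It placed the saddle point slightly late, with Pd4-H1 almost a full hydride bond and C1-H1 substantially stretched.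

OrbMol v2 was fitted to ωB97M-V/def2-TZVPD, and a small network trained at that level on similar steps corrected its electronic energies. Let us put the calculation beside that forecast. The scale is gas-phase electronic energy, from the first minimum, where nothing else is named. We find a saddle point 2.7 kcal/mol above the start in electronic energy. The path started from one initial conformer. On the barrier in electronic energy the forecaster gave 4.5 kcal/mol, which is 1.8 kcal/mol too high. Next we tally where the step ends. The end lies 2.6 kcal/mol below the start in electronic energy. The guess for the end minus the start in electronic energy, 2.5 kcal/mol, ended up 5.1 kcal/mol too high. We then write down a free energy barrier of 1.5 kcal/mol at 298 K and one atmosphere (low modes after Grimme). In free energy at 298 K, the end minus the start is -2.5 kcal/mol. The thermal terms were taken from the potential without the correction.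

How far does the hydrogen travel? C1-H1 goes from 1.20 Å before the step to 1.66 Å at the saddle. The guess of 1.42 Å for C1-H1 at the saddle lay 0.24 Å too short. Pd4-H1 is 1.53 Å in the transition structure and 1.50 Å after the step. The guess of 1.60 Å for Pd4-H1 at the saddle point lay 0.07 Å too long. What do the two carbons do meanwhile? Before the step Pd4-C1 is 2.31 Å, at the transition state 2.26 Å. At the transition state Pd4-C3 reads 2.17 Å; it is 2.04 Å before the step and 2.31 Å after the step. C3-C1 runs from 1.48 Å through 1.41 Å at the saddle point to 1.37 Å. The bound alkene ends with its two groups on opposite sides of the double bond. And what happens on the other side of the metal? Pd4-P5 is 2.42 Å before the step, 2.34 Å in the transition state and 2.32 Å after the step. Pd4-Cl6 moves from 2.36 Å through 2.41 Å in the transition state to 2.44 Å. On Pd4, C3 lies opposite P5 at the start and the former H1 opposite Cl6 at the end, and no rearranged form was computed. We finish at the corner of the board. The electronic energies include no zero-point energy, and a hydrogen moves in this step. One barrier of the step, forward or back, lies near the method's error.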